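In `CCC[C:4]#[N+:6][S-:8].C1C[C:3](=[O:5])CCO1>>CCC[C:4]1=[N:6][S:8][O:5][C:3]12CCOCC2`, a propyl chain sits on C4, which is joined by a triple bond to N6; N6 carries the formal positive charge and its neighbour S8 the formal negative charge. The second partner is a six-membered ring with one ether oxygen and one ketone group. Its carbonyl carbon C3 carries O5 and has a methylene group on either side. Two bonds form, C4-C3 and S8-O5, and a ring through C4, N6, S8, O5 and C3 closes. C3-O5 drops to a single bond, and C4-N6 is drawn as a double bond in the product. The step drawn here, read from left to right, is a 1,3-dipolar cycloaddition of a nitrile sulfide to a carbonyl group. This way round is one of two ways in which these two partners could add; calculation alone does not settle which way such partners take in an experiment.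

How high is the barrier of this step? What happens to that height when the kind of energy changes, and from which point does the count begin? Unless something else is named, barriers are counted from the separated molecules and given in electronic energy, in the gas phase, at ωB97M-V/def2-TZVP//B3LYP-D3(BJ)/def2-SVP. For this step the calculation finds a barrier that comes to 21.2 kcal/mol above the separated molecules, in electronic energy at ωB97M-V/def2-TZVP//B3LYP-D3(BJ)/def2-SVP in the gas phase. Zero-point energy is the vibrational energy that a molecule keeps even in its lowest vibrational level. With this term included, the step has a barrier that comes to 22.2 kcal/mol above the separated molecules, in electronic energy with zero-point energy at ωB97M-V/def2-TZVP//B3LYP-D3(BJ)/def2-SVP in the gas phase. Passing to enthalpy, the step has a barrier that comes to 21.6 kcal/mol above the separated molecules, in enthalpy at ωB97M-V/def2-TZVP//B3LYP-D3(BJ)/def2-SVP in the gas phase. The harmonic free energy gives a barrier that comes to 35.6 kcal/mol above the separated molecules, in free energy (harmonic, 1 atm) at ωB97M-V/def2-TZVP//B3LYP-D3(BJ)/def2-SVP in the gas phase. Treating the low modes after Grimme leaves a barrier that comes to 36.3 kcal/mol above the separated molecules, in free energy (low modes after Grimme, 1 atm) at ωB97M-V/def2-TZVP//B3LYP-D3(BJ)/def2-SVP in the gas phase. A change of standard state in the harmonic treatment yields a barrier that comes to 33.7 kcal/mol above the separated molecules, in free energy (harmonic, 1 M) at ωB97M-V/def2-TZVP//B3LYP-D3(BJ)/def2-SVP in the gas phase. The same change with the low modes after Grimme yields a barrier that comes to 34.4 kcal/mol above the separated molecules, in free energy (low modes after Grimme, 1 M) at ωB97M-V/def2-TZVP//B3LYP-D3(BJ)/def2-SVP in the gas phase.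

So far every count has begun at the separated molecules. The two partners also form a complex, and this complex is a second starting point. Counted from there, the step has a barrier that comes to 29.7 kcal/mol above the complex of the two partners, in electronic energy at ωB97M-V/def2-TZVP//B3LYP-D3(BJ)/def2-SVP in the gas phase. In free energy with the low modes after Grimme, the same starting point gives a barrier that comes to 31.3 kcal/mol above the complex of the two partners, in free energy (low modes after Grimme, 1 atm) at ωB97M-V/def2-TZVP//B3LYP-D3(BJ)/def2-SVP in the gas phase. The two starting points can also be set side by side at the level used for the geometries. Counted from the complex of the two partners the barrier in electronic energy at B3LYP-D3(BJ)/def2-SVP in the gas phase is 11.6 kcal/mol higher than counted from the separated molecules. One caution: in a basis of this size each partner borrows the other's basis functions once the two are close, which lowers the complex and the transition state by a few kcal/mol against the separated molecules (basis-set superposition).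

The path ends at `CCCC1=NSOC12CCOCC2`. The step has a reaction energy that comes to -16.0 kcal/mol between the minima at the two ends of the path, in electronic energy at ωB97M-V/def2-TZVP//B3LYP-D3(BJ)/def2-SVP in the gas phase. The step also has a reaction energy that comes to -2.8 kcal/mol between the minima at the two ends of the path, in electronic energy at B3LYP-D3(BJ)/def2-SVP in the gas phase.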